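`Br[C:2]#[N+:9][O-:1].COC(=O)[C:7]#[C:6]c1ccccc1`

Three atoms in a chain make up one partner: C2 carries a bromine atom and is triply bonded to N9, and N9, with its formal positive charge, is bonded to O1, which has the formal negative charge. The other partner is an alkyne, with C7 triply bonded to C6. On C7 sits the ester group, a methyl ester joined through its carbonyl carbon; on C6 sits the phenyl ring, joined directly. No hydrogen stands on any of these atoms.

The reaction as drawn is `Br[C:2]#[N+:9][O-:1].COC(=O)[C:7]#[C:6]c1ccccc1>>COC(=O)[c:7]1[c:2](Br)[n:9][o:1][c:6]1-c1ccccc1`. The step drawn here, read from left to right, is a 1,3-dipolar cycloaddition of a nitrile oxide to an alkyne.

Two bonds form, C2-C7 and O1-C6. The new bond C2-C7 joins the carbon bearing bromine to the carbon bearing the ester group. The new bond O1-C6 joins the oxygen to the carbon bearing the phenyl ring. The product holds a ring of five atoms, and in it bromine, the ester group and the phenyl ring sit on three neighbouring carbons. O1 stays bonded to N9, and N9 to C2.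

The drawings leave three matters open: the place of the transition state, the height of the barrier and the sequence of the two new bonds. What follows is electronic energy at B3LYP-D3(BJ)/def2-SVP in the gas phase wherever nothing else is named, with each barrier counted from the complex of the two partners. Bond orders are Wiberg bond orders in the IAO basis.

Where on the way does the transition state lie? The transition state comes at 21% of the stretch of the path in which the bonds change. Judged by how far the bond changes have come at the transition state, 16% on average (under 40% early, over 60% late), the transition state is early; the per cent of the stretch says where it lies on the way, which is another measure.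

How high is the climb to it? The calculation finds a 14.3 kcal/mol barrier in electronic energy above the complex of the two partners at B3LYP-D3(BJ)/def2-SVP in the gas phase. Beside it stands a 16.0 kcal/mol barrier in electronic energy above the complex of the two partners at ωB97M-V/def2-TZVP//B3LYP-D3(BJ)/def2-SVP in the gas phase.

The atoms to watch on the path are C2 with C7, and O1 with C6. In the computed structures, at 25% of the stretch of the path in which the bonds change the electronic energy at B3LYP-D3(BJ)/def2-SVP in the gas phase is 14.1 kcal/mol above the complex of the two partners, with C2-C7 at 2.23 Å (bond order 0.27), O1-C6 at 2.36 Å (0.19).

Do C2-C7 and O1-C6 change together, or one after the other? Along the path C2-C7 changes before O1-C6. C2-C7 reaches half of its change at 45% of the stretch of the path in which the bonds change, and O1-C6 reaches half of its change at 60% of that stretch. Along the path the bonds change in one stage.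

The eye goes once more to C2 with C7, and to O1 with C6. On the computed path, at 75% of the stretch of the path in which the bonds change the electronic energy at B3LYP-D3(BJ)/def2-SVP in the gas phase is 28.2 kcal/mol below the complex of the two partners, with C2-C7 at 1.57 Å (bond order 1.03), O1-C6 at 1.82 Å (0.76).

The point at 75% of that stretch is not the path's end: its energy stands 53.6 kcal/mol above the minimum at the product end of the path. The step carries a reaction energy of -81.8 kcal/mol in electronic energy between the minima at the two ends of the path at B3LYP-D3(BJ)/def2-SVP in the gas phase.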